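Which bonds have to be made and broken in this step, `CC(C)[C:3](/[CH:2]=[C:6](/C)[O:7][SiH:9](C)C)=[O:4]>>CC(C)/[C:3](=[CH:2]/[C:6](C)=[O:7])[O:4][SiH:9](C)C`, and what should I allow for on the barrier of a next step of its kind?

The bond to be made is O4-Si9, and the bond to be broken is O7-Si9. The step drawn here, read from left to right, is a 1,5-shift of a silyl group between the two oxygens of a silyl enol ether of a 1,3-dicarbonyl compound.

Let us go through the reactant slowly. Si9 carries two methyl groups and one hydrogen, and its fourth bond goes to O7. O7 is bound to C6, which also carries a methyl group and is joined by a double bond to C2. C2 bears one hydrogen and is joined by a single bond to C3. C3 carries an isopropyl group and is the carbon of a carbonyl group, with O4 as its oxygen. The two oxygens therefore stand at the ends of a chain of five atoms: O4, C3, C2, C6 and O7. The molecule as drawn has no ring.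

Along that chain, four further bonds change. C3-C2 rises to a double bond, and C2-C6 drops to a single bond. C6-O7 rises to a double bond, and O4-C3 drops to a single bond. The methyl group on C6, the isopropyl group on C3, and the two methyl groups and the hydrogen on Si9 all stay on the atoms that carried them.

In the product, Si9 is bound to O4, which now links it to C3, and O7 is the carbonyl oxygen of C6.

The geometries come from B3LYP-D3(BJ)/def2-SVP; the barriers, electronic energies in the gas phase, count from the reactant at its lowest located minimum. -1.6 kcal/mol: by so much this step's barrier moves from M06-2X/def2-TZVP, 7.8 kcal/mol, to ωB97M-V/def2-TZVP, 6.2 kcal/mol. In its class, 96 steps computed alike, the same change comes to -1.3 kcal/mol in the median and to between -1.8 kcal/mol and -0.6 kcal/mol in eight of ten: this step lies inside that span. In eight of ten or more of these steps the class's median, added to the barrier at M06-2X/def2-TZVP, gave the barrier at ωB97M-V/def2-TZVP to within 0.7 kcal/mol: on a next step of the class computed alike allow for that much. For this step the sum is 6.5 kcal/mol and the barrier at ωB97M-V/def2-TZVP 6.2 kcal/mol: 0.3 kcal/mol apart, within the allowance; without the median added the miss is 1.6 kcal/mol; this step is one of the 96 steps counted.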